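What does this step do to its atoms, and how far can a number from it be carried to a further step of its kind?

Begin with the groups on and next to the reacting atoms, which the drawing gives directly: `CCC(=O)[N-:9][N+:8](C)=[CH2:7].N#CC[C:6]#[CH:5]>>CCC(=O)[N:9]1[N:8](C)[CH2:7][C:6](CC#N)=[CH:5]1`.

The step drawn here, read from left to right, is a 1,3-dipolar cycloaddition of an azomethine imine to an alkyne.

The left side holds two molecules. In the azomethine imine, N9 carries a formal negative charge and a propanoyl group, bound through its carbonyl carbon. N8, its neighbour, carries a formal positive charge and a methyl group, and it is double-bonded to C7, a methylene end with two hydrogens. The other molecule is a terminal alkyne: C5 bears one hydrogen, and C6 bears a cyanomethyl group, whose methylene carbon stands between the triple bond and the cyano group.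

The right side is one neutral molecule, `CCC(=O)[N:9]1[CH:5]=[C:6](CC#N)[CH2:7][N:8]1C`, with a ring of five atoms: N9, N8, C7, C6 and C5. Two bonds are new there. C7-C6 forms between the methylene end and the alkyne carbon that bears the cyanomethyl group, and N9-C5 forms between the acylated nitrogen and the alkyne carbon that bears the hydrogen. None of the drawn bonds is gone altogether. C7-N8 drops to a single bond, and C6-C5 drops to a double bond.

Both levels are run on one set of geometries, from B3LYP-D3(BJ)/def2-SVP; each reaction energy is taken between the separate, relaxed molecules of the two sides; the energies are electronic, in the gas phase.

The reaction energy of this step is -63.7 kcal/mol at M06-2X/def2-TZVP, -66.6 kcal/mol at ωB97M-V/def2-TZVP; the shift is -2.9 kcal/mol.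

In this class, with 137 steps counted, shifts run from -4.0 kcal/mol to -2.5 kcal/mol in eight cases of ten, with a median of -3.2 kcal/mol; among those counted, this step lies inside that span.

With a further step of this class in hand, its reaction energy at M06-2X/def2-TZVP less 3.2 kcal/mol stands for the one at ωB97M-V/def2-TZVP; 0.8 kcal/mol is the margin, as far as that span reaches from the median; it is the shift's spread that the margin measures: how near either level comes to the true value is another matter.

For this step the rule yields -63.7 kcal/mol less 3.2 kcal/mol, that is -66.9 kcal/mol; at ωB97M-V/def2-TZVP the calculation gives -66.6 kcal/mol; the two values lie 0.3 kcal/mol apart, inside the margin.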